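`Fc1c(F)c(F)c([N:10]2[C:3](c3ccccc3)=[CH:9][C:8](=[O:2])[C:1]2=[O:5])c(F)c1F`

What is the barrier for carbon monoxide leaving this ring, and what happens to it when the group on N10 is changed?

Start with the drawing, `Fc1c(F)c(F)c([N:10]2[C:3](c3ccccc3)=[CH:9][C:8](=[O:2])[C:1]2=[O:5])c(F)c1F>>Fc1c(F)c(F)c(/[N:10]=[C:3](\c2ccccc2)[CH:9]=[C:8]=[O:2])c(F)c1F.[C-:1]#[O+:5]`. The starting molecule is a five-membered ring with two adjacent carbonyl groups and one ring nitrogen. C1 carries O5 and sits between N10 and C8. C8 carries O2, and C3 carries a phenyl group and is double-bonded to C9. The bonds N10-C1 and C1-C8 break, and C1 leaves with O5 as carbon monoxide. In the open chain, N10-C3 rises to a double bond, C8-C9 rises to a double bond and C9-C3 drops to a single bond, while in the carbon monoxide C1-O5 rises to a triple bond. The one change sits on N10 itself, an atom that loses a bond. The drawing above has a pentafluorophenyl group there, and the other member, `O=C1C=C(c2ccccc2)N(c2ccc(Br)cc2)C1=O`, has a 4-bromophenyl group.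

From these structures one would expect the lone pair on N10 to matter. The forecaster reasoned that the fragment at C1 would need electron density as the ring opens, and that the nitrogen lone pair would supply it. A 4-bromophenyl group should leave that lone pair reasonably free. The forecaster judged that a pentafluorophenyl group would pull density away from N10 and stabilise the developing positive character less well. It expected the ortho fluorines to twist the perfluoroaryl ring and so soften that effect. The 4-bromophenyl member should therefore have the lower of the two barriers. The forecaster guessed a definite size for the gap between them.

Energies are given in electronic energy at ωB97M-V/def2-TZVP//B3LYP-D3(BJ)/def2-SVP in the gas phase, unless something else is named, and a barrier is counted from the minimum at the reactant end of the path. The blind forecast that the 4-bromophenyl member would have the lower barrier does not hold: the barrier in electronic energy above the minimum at the reactant end of the path at ωB97M-V/def2-TZVP//B3LYP-D3(BJ)/def2-SVP in the gas phase for the pentafluorophenyl member, 38.1 kcal/mol, is lower than that for the 4-bromophenyl member, 39.8 kcal/mol. The blind forecast of 2.0 kcal/mol for the gap by which the 4-bromophenyl member would lie below the other, both barriers taken in electronic energy above the minimum at the reactant end of the path at ωB97M-V/def2-TZVP//B3LYP-D3(BJ)/def2-SVP in the gas phase, came out 3.7 kcal/mol too large. Stated as one difference between the members, the barrier in electronic energy above the minimum at the reactant end of the path at ωB97M-V/def2-TZVP//B3LYP-D3(BJ)/def2-SVP in the gas phase of the pentafluorophenyl member lies 1.7 kcal/mol below that of the 4-bromophenyl member.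

Now look inside each transition state. The bond orders are of Wiberg's kind, in the IAO basis, at B3LYP-D3(BJ)/def2-SVP. Begin with N10-C1, the bond at the atom that carries the changed group, and then take C1-C8. Across the pair, the two members are about the same in the mean share of their change in bond order that the two breaking bonds have made, the share of its change in bond order that N10-C1 has made, the share of its change in bond order that C1-C8 has made and the synchronicity, all at the transition state. As for where the saddle point lies on the path, the transition state is late in both members.

Now the end of the step, where carbon monoxide has left. The reaction energy in electronic energy between the minima at the two ends of the path at ωB97M-V/def2-TZVP//B3LYP-D3(BJ)/def2-SVP in the gas phase for the 4-bromophenyl member, 24.4 kcal/mol, is higher than that for the pentafluorophenyl member, 22.2 kcal/mol.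

One further pair of barriers remains. The pentafluorophenyl member has a 38.9 kcal/mol barrier in electronic energy above the minimum at the reactant end of the path at B3LYP-D3(BJ)/def2-SVP in the gas phase for the pentafluorophenyl member. The 4-bromophenyl member comes to a 40.7 kcal/mol barrier in electronic energy above the minimum at the reactant end of the path at B3LYP-D3(BJ)/def2-SVP in the gas phase for the 4-bromophenyl member.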